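`C[N:6]=[O:1].C=[C:8](C)[O:4]C`

Question: what does a reading of the bare structures say about the barrier, the two bond lengths at C8 and the position of the transition state in this exchange, and what does the calculation say to each point?

The forecaster could see the two reactants, `C[N:6]=[O:1]` and `C=[C:8](C)[O:4]C`, the one product `C=[C:8](C)[O:1][N:6](C)[O:4]C`, and the bonds that change. It could see no energy, no geometry and no bond order. The drawn structures say this. In the reactants O4 is bonded to C8 and carries a methyl group, and N6 is doubly bonded to O1. In the product O4 is bonded to N6, and O1 is bonded both to C8 and to N6. Between the two pictures O4-N6 forms, C8-O1 forms and C8-O4 breaks, while N6-O1 drops to a single bond. The four reacting atoms C8, O1, N6 and O4 make up a ring of four atoms at the transition state. The methylene group on C8 is drawn with its double bond on both sides.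

The forecaster reasoned that an exchange within so small a ring should be costly, because the orbitals would overlap poorly there. It thought that polar character would relieve this cost only in part, and from that it expected a high barrier. The forecaster argued that the reactants would give up a pi bond between nitrogen and oxygen and receive only a weak sigma bond between the same elements, so the product should lie above the reactants. From that energy balance the forecaster concluded that the transition state would be late. It therefore expected C8-O1 to be fairly short there, and it expected C8-O4 to be substantially stretched.

The saddle point and the energies are the RGD1 data set's: electronic energies at B3LYP-D3/TZVP in the gas phase, each side as the set optimised it, each molecule on its own. The set assigned the saddle point to this reaction with a trained classifier and reports no path followed from it at a DFT level. Bond orders (Wiberg, IAO basis) and IAO charges are ours, at B3LYP-D3(BJ)/def2-SVP on the set's geometries.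

The geometry at C8 comes next. The optimised saddle point has C8-O1 at 1.78 Å at the transition state. The forecast of 1.85 Å for C8-O1 came out 0.07 Å too long, which counts as a hit. The other oxygen on the same carbon gives C8-O4 at 1.80 Å. For this breaking bond, the forecast of 1.95 Å for C8-O4 came out 0.15 Å too long, which counts as a hit. The ring's third changing contact is found as O4-N6 at 1.73 Å.

How far has each bond come in bond order? At the new contacts, O4-N6 has made 63% of its change in bond order, and C8-O1 has made 51% of its change in bond order. For the bond that breaks, C8-O4 has made 54% of its change in bond order. Over the set, on average the three forming and breaking bonds stand at 56% of their change in bond order. The fourth side of the ring shows an N6-O1 bond order of 1.23, and the step has a synchronicity of 0.94 at the transition state. On the position of the saddle point: the blind forecast that the transition state would be late does not hold: the saddle point is central.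

The energies close the answer. The two sides are set apart by a reaction energy of 0.8 kcal/mol. For the back reaction the calculation gives a reverse barrier above the product that comes to 65.0 kcal/mol. In the forward direction the computed result is a 65.9 kcal/mol barrier above the separate reactants. Regarding this height, the blind forecast of 42.0 kcal/mol for the barrier came out 23.9 kcal/mol too low.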